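`C[C:6](N=[C:7](N)[NH2:5])=[C:4](C)C`

Which bonds between C4, N5, C6 and C7 have to be made and broken in `C[C:6](N=[C:7](N)[NH2:5])=[C:4](C)C>>C[C:6]1([C:4](C)(C)[NH2:5])N=[C:7]1N`?

The bonds that change in this step: a carbon-carbon bond forms, a carbon-nitrogen bond forms, a carbon-nitrogen bond breaks and a carbon-carbon double bond becomes a single bond; the members of its class, steps that start from one molecule, drawn from two public data sets and recomputed here, share this pattern. The class takes in which changing bonds share an atom and leaves out all else in a structure; in size the members go up to 10 non-hydrogen atoms.

C7-C6 forms, C4-N5 forms, C7-N5 breaks and C6-C4 drops to a single bond. The reactant is an open chain with no ring in it. At one end stands the carbon-carbon double bond: C4 carries two methyl groups, and C6 carries one methyl group and a nitrogen that has no label. That nitrogen is joined by a double bond to C7, the carbon at the other end of the chain. C7 carries two amino groups, and the nitrogen of one of them is N5. N5 and C4 stand apart in the drawing, with C7, the unlabelled nitrogen and C6 between them. C6 and C7 have only that nitrogen between them. At the saddle point the reacting atoms C4, N5, C6 and C7 form a ring of four atoms. New in the product is a three-membered ring of C6, C7 and the unlabelled nitrogen, and a side chain on C6: C4, which now bears N5 as an amino group beside its two methyl groups. In the ring, C6 bears the methyl group and C7 the second amino group.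

Counted from the minimum at the reactant end of the path: electronic energies, gas phase, geometries from B3LYP-D3(BJ)/def2-SVP throughout. This step's barrier reads 95.4 kcal/mol at M06-2X/def2-TZVP and 94.4 kcal/mol at ωB97M-V/def2-TZVP, a move by -1.0 kcal/mol. Eight of ten of the 182 steps of its class computed alike show a move between -2.2 kcal/mol and -0.2 kcal/mol, with a median of -1.1 kcal/mol: this step lies inside that span. For a next step of this class computed alike, add the class's median to its barrier at M06-2X/def2-TZVP and allow 1.1 kcal/mol either way for the barrier at ωB97M-V/def2-TZVP: it held in eight of ten or more of these steps. With nothing added this step's barriers at M06-2X/def2-TZVP and at ωB97M-V/def2-TZVP lie 1.0 kcal/mol apart; the sum with the median, 94.3 kcal/mol, is 0.1 kcal/mol off, within the allowance. This step is itself among the 182 steps counted.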